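In `C/[N:5]=[N+:6](\C)[N-:4]C(=O)C(F)(F)F.CO[C:8]#[CH:2]>>CO[C:8]1=[CH:2][N:5](C)[N:6](C)[N:4]1C(=O)C(F)(F)F`, a methyl group sits on N5, a second methyl group on N6, a trifluoroacetyl group on N4, a methoxy group on C8 and a single hydrogen on C2. As drawn, from left to right, this step is a 1,3-dipolar cycloaddition of an azimine to an alkyne. The nitrogen compound on the left is an open chain of three nitrogens with N6 in the middle. N5 is double-bonded to N6, N6 bears a formal positive charge, and N4 bears a formal negative charge. The carbonyl carbon of the trifluoroacetyl group is bonded directly to N4, and the three fluorines stand on the next carbon out. Its partner is methoxyacetylene, a terminal alkyne, with oxygen attached directly to C8 and a triple bond between C2 and C8. The right side of the drawing holds one neutral molecule, built on a five-membered ring of three nitrogens and two carbons. Two bonds are new on that side. N5-C2 joins the nitrogen bearing the methyl group at the end of the chain to the alkyne carbon bearing hydrogen. N4-C8 joins the acylated nitrogen to the alkyne carbon bearing the methoxy group. N5-N6 drops to a single bond, and C2-C8 goes from triple to double, the one double bond of the ring. The formal charges on N6 and N4 are gone from the drawing. C8 now carries the methoxy oxygen and N4, while C2 carries N5 and its hydrogen.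

All energies are electronic energies in the gas phase; one set of geometries, optimised at B3LYP-D3(BJ)/def2-SVP, serves both levels; by reaction energy is meant the difference between the separate, relaxed molecules of the two sides. This step's reaction energy reads -61.1 kcal/mol at B3LYP/def2-SVP and -69.5 kcal/mol at B3LYP-D3(BJ)/def2-SVP; that is a shift of -8.4 kcal/mol. Over 413 counted steps of this class, the median shift is -8.1 kcal/mol, with eight of ten between -9.8 kcal/mol and -6.8 kcal/mol; this step, one of those counted, lies inside that span. Given a further step of the class, take 8.1 kcal/mol off the value at B3LYP/def2-SVP, and the result estimates its reaction energy at B3LYP-D3(BJ)/def2-SVP, allowing 1.7 kcal/mol (how far the span above reaches from its median); what the margin covers is the shift's spread among the counted steps, not the error of either level. On this step: -61.1 kcal/mol less 8.1 kcal/mol gives -69.2 kcal/mol; at B3LYP-D3(BJ)/def2-SVP the calculation gives -69.5 kcal/mol; the difference, 0.3 kcal/mol, is inside the margin. With the geometries unchanged, a better level, ωB97M-V/def2-TZVP, gives this step a reaction energy of -66.9 kcal/mol.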